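`[CH2:4]=[N+:1]=[N-:5].C[C:2](C)=[CH:9]C(=O)C(F)(F)F`

When a drawing like this lands on my desk, I look first at what hangs on each carbon. In the alkene, C2 carries two methyl groups and no hydrogen, while C9 carries one hydrogen and a carbonyl group, and that carbonyl carbon holds a trifluoromethyl group. In the other partner, C4 is a methylene end, double-bonded to N1, and N1 sits between C4 and the terminal nitrogen N5. As drawn, N1 carries the plus charge and N5 the minus charge. The reaction on the page is `[CH2:4]=[N+:1]=[N-:5].C[C:2](C)=[CH:9]C(=O)C(F)(F)F>>C[C:2]1(C)[N:5]=[N:1][CH2:4][C@@H:9]1C(=O)C(F)(F)F`.

The step drawn here, read from left to right, is a 1,3-dipolar cycloaddition of a diazo compound to an alkene.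

Reading the two sides against each other, C4-C9 forms and N5-C2 forms, so two new bonds tie the partners together. C9-C2 drops to a single bond and C4-N1 drops to a single bond. The product is a ring of five atoms. Both methyl groups are still on C2 and the carbonyl group is still on C9, while N5 and N1 are joined by a double bond and carry no formal charge.

I want to know where the top of the climb sits, how high it is and how much energy comes back. Before the numbers, the ground rules: unless the sentence names something else, read every energy as electronic energy at B3LYP-D3(BJ)/def2-SVP in the gas phase and every barrier as measured from the complex of the two partners. For the bonds, bond orders are Wiberg bond orders in the IAO basis and charges are IAO charges.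

Where does the transition state lie? 44% of the stretch of the path in which the bonds change lies before the transition state. The two forming bonds, C4-C9 and N5-C2, are the ones to read at that spot: once 44% of the stretch of the path in which the bonds change lies behind, the electronic energy at B3LYP-D3(BJ)/def2-SVP in the gas phase has come to 17.7 kcal/mol above the complex of the two partners; C4-C9 measures 2.28 Å (bond order 0.32), N5-C2 measures 2.10 Å (0.38). In the transition state the carbonyl group on C9 is s-cis, with its oxygen on the same side of its bond to C9 as the double bond C9-C2.

How far have the bond changes come at that spot? Judged by how far the bond changes have come at the transition state, 36% on average (under 40% early, over 60% late), the transition state is early; the per cent of the stretch says where it lies on the way, which is another measure.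

How high is the climb? The calculation gives a barrier that comes to 17.7 kcal/mol in electronic energy above the complex of the two partners at B3LYP-D3(BJ)/def2-SVP in the gas phase. Beside it stands a barrier that comes to 19.0 kcal/mol in electronic energy above the complex of the two partners at ωB97M-V/def2-TZVP//B3LYP-D3(BJ)/def2-SVP in the gas phase. As for the shape of the profile, the path has a single stage.

Next, back to C4-C9 and N5-C2: once 99% of the stretch of the path in which the bonds change lies behind, the electronic energy at B3LYP-D3(BJ)/def2-SVP in the gas phase has come to 15.6 kcal/mol below the complex of the two partners; C4-C9 measures 1.61 Å (bond order 0.92), N5-C2 measures 1.57 Å (0.90).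

From the point at 99% of that stretch the energy has 7.8 kcal/mol yet to fall to the minimum at the product end of the path. For the step as a whole, the calculation arrives at a reaction energy that comes to -23.4 kcal/mol in electronic energy between the minima at the two ends of the path at B3LYP-D3(BJ)/def2-SVP in the gas phase. With the geometries unchanged, a better level, ωB97M-V/def2-TZVP, gives this step a reaction energy of -31.5 kcal/mol.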